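Two new bonds have to be made in `C[C:4](C#N)=[N+:8]=[N-:7].N#C[C:9]#[CH:2]>>C[C@:4]1(C#N)[N:8]=[N:7][CH:2]=[C:9]1C#N`: C4-C9 and N7-C2. And what has to be broken? No bond breaks outright as drawn: C4-N8 drops to a single bond, and C9-C2 drops to a double bond. N8-N7 is drawn as a double bond on both sides of the arrow.

Now look at the left side. In the diazo compound `C[C:4](C#N)=[N+:8]=[N-:7]`, C4 carries a methyl group and a cyano group, and the chain runs from C4 through N8 to the terminal N7. N8 bears a formal positive charge, N7 a formal negative charge. In the alkyne `[CH:2]#[C:9]C#N`, C2 is the end carbon and carries a hydrogen, and C9 carries the second cyano group.

Which atom meets which? You can read it off the labels: the carbon end of the chain, C4, goes to the cyano-bearing alkyne carbon C9, and the nitrogen end, N7, goes to C2, the alkyne carbon with the hydrogen.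

What does each atom look like on the right, in `C[C@:4]1(C#N)[N:8]=[N:7][CH:2]=[C:9]1C#N`? C4 had three neighbours and now has four: the methyl group, the cyano group, N8 and C9. That makes C4 the one stereocentre and the one saturated ring atom. C9 goes from two neighbours to three, C2 from two to three, and N7 from one to two. N8 keeps C4 and N7 as its neighbours. The formal charges on N8 and N7 are gone.

What ring is that? As drawn, the product ring has five atoms, C4, N8, N7, C2 and C9, with double bonds at N8-N7 and C9-C2. C2 keeps its hydrogen. The methyl group and the two cyano groups have no bond that changes, and the two cyano groups end up on neighbouring ring atoms, C4 and C9.

At the saddle point the reacting atoms form a ring of five atoms, C4, N8, N7, C2 and C9.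

Energies are electronic, at B3LYP-D3(BJ)/def2-SVP; the barrier is counted from the complex of the two partners; each number in a solvent rests on single points at the gas-phase geometries and is set against the gas phase; 0.5 kcal/mol or less counts as about the same. The calculation gives a barrier of 16.9 kcal/mol in the gas phase. In acetonitrile the barrier moves up 0.3 (conductor-like model) and up 0.1 (SMD), in toluene up 0.2 and up 0.3, in kcal/mol: all four lie within 0.5 and count as about the same as in the gas phase. The charges are IAO charges. The labelled atoms are C4, N8 and N7 of the diazo compound and C2 and C9 of the alkyne, and at them C4-C9 and N7-C2 form while C4-N8 drops to a single bond and C9-C2 drops to a double bond. At the transition state the labelled atoms bear 0.14 e less charge, signs aside, than at the reactant end of the path. Take the 7,221 steps computed alike whose labelled atoms bear over 0.10 e less charge, signs aside, at the transition state: in every 100 of them acetonitrile in the conductor-like model lowers the barrier in 31, leaves it about the same in 37 and raises it in 32; this step is among the 37 with about the same barrier; in SMD acetonitrile leaves this step's barrier about the same.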